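`[CH2:9]=[N+:1]=[N-:3].O=C(C(F)(F)F)[C:2]1=[CH:6]CCC1`

Let us start with what is on the board. C2, one carbon of the ring double bond, carries the trifluoroacetyl group, while C6, the other carbon, carries one hydrogen and continues into the five-membered ring. The partner has a methylene end, C9, bonded to N1, which bears a formal positive charge, and N3 stands at the far end with a formal negative charge. Here is the step: `[CH2:9]=[N+:1]=[N-:3].O=C(C(F)(F)F)[C:2]1=[CH:6]CCC1>>O=C(C(F)(F)F)[C@@:2]12CCC[C@@H:6]1[CH2:9][N:1]=[N:3]2`.

The step drawn here, read from left to right, is a 1,3-dipolar cycloaddition of a diazo compound to an alkene.

We read off the drawing that C9-C6 forms and N3-C2 forms, closing a new five-membered ring. C6-C2 drops to a single bond, and so does C9-N1.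

What should the climb cost? The forecaster reasoned that the trifluoroacetyl group makes the alkene a very good acceptor and should bring the barrier down against a plain cycloalkene. The forecaster argued that a quaternary centre at C2 would charge a price at the saddle point, and that flattening the cyclopentene would charge one as well. The forecaster expected a strongly favourable reaction, since two sigma bonds would replace the alkene pi bond and one pi component of the dipole. It thought the ring product would keep a strong nitrogen-nitrogen double bond, and that the quaternary ring junction should trim the release slightly.

Now we need a convention: the level is ωB97M-V/def2-TZVP//B3LYP-D3(BJ)/def2-SVP in the gas phase, the energies are given in electronic energy and a barrier is counted from the separated molecules, unless something else is named. The calculation finds an 8.9 kcal/mol barrier in electronic energy above the separated molecules at ωB97M-V/def2-TZVP//B3LYP-D3(BJ)/def2-SVP in the gas phase. The blind forecast of 13.0 kcal/mol for the barrier in electronic energy above the separated molecules at ωB97M-V/def2-TZVP//B3LYP-D3(BJ)/def2-SVP in the gas phase proved 4.1 kcal/mol too high.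

Let us walk through the kinds of energy. Next on the ladder comes a 10.9 kcal/mol barrier in electronic energy with zero-point energy above the separated molecules at ωB97M-V/def2-TZVP//B3LYP-D3(BJ)/def2-SVP in the gas phase. Then we reach a 10.0 kcal/mol barrier in enthalpy above the separated molecules at ωB97M-V/def2-TZVP//B3LYP-D3(BJ)/def2-SVP in the gas phase. The free energies open with a 23.1 kcal/mol barrier in free energy (harmonic, 1 atm) above the separated molecules at ωB97M-V/def2-TZVP//B3LYP-D3(BJ)/def2-SVP in the gas phase. A different handling of the soft vibrations gives a 23.3 kcal/mol barrier in free energy (low modes after Grimme, 1 atm) above the separated molecules at ωB97M-V/def2-TZVP//B3LYP-D3(BJ)/def2-SVP in the gas phase. For dissolved molecules, the standard state of a free energy is the fixed reference concentration at which each species is counted. Changing that reference gives a 21.2 kcal/mol barrier in free energy (harmonic, 1 M) above the separated molecules at ωB97M-V/def2-TZVP//B3LYP-D3(BJ)/def2-SVP in the gas phase. Combining both changes gives a 21.4 kcal/mol barrier in free energy (low modes after Grimme, 1 M) above the separated molecules at ωB97M-V/def2-TZVP//B3LYP-D3(BJ)/def2-SVP in the gas phase.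

Now we keep the structures and change the method: with the saddle point and the minima on both sides kept as optimised at B3LYP-D3(BJ)/def2-SVP, the barrier in electronic energy above the separated molecules in the gas phase comes to 4.8 kcal/mol at B3LYP-D3(BJ)/def2-SVP, 3.6 kcal/mol at B3LYP-D3(BJ)/6-31G(d), 9.8 kcal/mol at M06-2X/def2-TZVP and 8.9 kcal/mol at ωB97M-V/def2-TZVP. Let us take two of these against the geometry's own method. Set against B3LYP-D3(BJ)/def2-SVP, B3LYP-D3(BJ)/6-31G(d)//B3LYP-D3(BJ)/def2-SVP lowers the barrier, counted from the separated molecules, by 1.2 kcal/mol; both barriers are in electronic energy in the gas phase. The second comparison is this one: set against B3LYP-D3(BJ)/def2-SVP, M06-2X/def2-TZVP//B3LYP-D3(BJ)/def2-SVP raises the barrier, counted from the separated molecules, by 5.0 kcal/mol; both barriers are in electronic energy in the gas phase.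

Last come the continuum media, a pair of models for each of two solvents. The barrier, counted from the separated molecules, falls by 1.7 kcal/mol on the way from the gas phase into a conductor-like polarizable continuum model of acetonitrile, at B3LYP-D3(BJ)/def2-SVP, in electronic energy. With the partner model, the barrier, counted from the separated molecules, falls by 2.2 kcal/mol on the way from the gas phase into the SMD (solvation model based on density) continuum model of acetonitrile, at B3LYP-D3(BJ)/def2-SVP, in electronic energy. Turning to the second solvent, the barrier, counted from the separated molecules, moves by 0.8 kcal/mol on the way from the gas phase into a conductor-like polarizable continuum model of toluene, at B3LYP-D3(BJ)/def2-SVP, in electronic energy: the two values count as about the same. With its partner model, the barrier, counted from the separated molecules, moves by 0.9 kcal/mol on the way from the gas phase into the SMD (solvation model based on density) continuum model of toluene, at B3LYP-D3(BJ)/def2-SVP, in electronic energy: the two values count as about the same.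

Where does the step lead? The step delivers a -35.5 kcal/mol reaction energy in electronic energy between the separate, relaxed molecules of the two sides at ωB97M-V/def2-TZVP//B3LYP-D3(BJ)/def2-SVP in the gas phase. The blind forecast of -36.0 kcal/mol for the reaction energy in electronic energy between the separate, relaxed molecules of the two sides at ωB97M-V/def2-TZVP//B3LYP-D3(BJ)/def2-SVP in the gas phase proved 0.5 kcal/mol too low, which counts as a hit. The path ends on a -31.7 kcal/mol reaction energy in electronic energy between the minima at the two ends of the path at ωB97M-V/def2-TZVP//B3LYP-D3(BJ)/def2-SVP in the gas phase. We close with a -24.1 kcal/mol reaction energy in electronic energy between the minima at the two ends of the path at B3LYP-D3(BJ)/def2-SVP in the gas phase.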